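`O=[C:5]=[CH:4]Br.c1csc([CH:9]=[O:3])c1>>O=[C:5]1[C@H:4](Br)[C@@H:9](c2cccs2)[O:3]1`

`O=[C:5]=[CH:4]F.c1csc([CH:9]=[O:3])c1>>O=[C:5]1[C@H:4](F)[C@@H:9](c2cccs2)[O:3]1`

The pair shown is made of two reactions of a single class: from left to right as drawn, a [2+2] cycloaddition of a ketene with a carbonyl compound to a beta-lactone each time.

Both reactions start from the same aldehyde, in which the carbonyl carbon C9 is attached to a thiophene ring and double-bonded to O3. The second molecule on the left-hand side is a ketene: C5 is double-bonded to its own oxygen and to C4, and C4 carries one hydrogen and one halogen. The right-hand side of each reaction is a single molecule, a beta-lactone with a four-membered ring. The ring runs from C4 through C5 and O3 to C9 and back to C4. The right-hand side has two bonds that the left-hand side lacks: C4-C9 and C5-O3. No bond between the labelled atoms is gone entirely: C4-C5 drops to a single bond, and C9-O3 drops to a single bond. The one group changed is the halogen: the bromo member has bromine and the fluoro member has fluorine. On both sides this group sits directly on C4, an atom whose bonds change. In the product, it is next to C5 and C9, and O3, opposite C4 in the ring, is further off.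

The same structures, those optimised in the gas phase, are used in both media; right-hand side less left-hand side, taken between the separate, relaxed molecules of the two sides: that is either member's reaction energy; neither the kind of energy nor the level changes: each number is an electronic reaction energy at B3LYP-D3(BJ)/def2-SVP; lower means further towards the negative; at 1.0 kcal/mol or less apart, two reaction energies are too close to call.

In the gas phase the reaction energy of the bromo member is -30.0 kcal/mol and that of the fluoro member -38.0 kcal/mol, so that the fluoro member lies 8.0 kcal/mol lower.

For the reaction energy in a conductor-like polarizable continuum model of acetonitrile the calculation returns -30.0 kcal/mol for the bromo member and -37.8 kcal/mol for the fluoro member, so that the fluoro member lies 7.8 kcal/mol lower.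

On paper, the fluoro member's reaction forwards and the bromo member's backwards add up to an exchange, whose energy is the fluoro member's reaction energy less the bromo member's.

Putting the conductor-like model of acetonitrile in place of the gas phase shifts the bromo member's reaction energy by 0.0 kcal/mol and the fluoro member's by +0.2 kcal/mol; that takes the difference from -8.0 kcal/mol to -7.8 kcal/mol: a change of 0.2 kcal/mol.

In this class, where 461 pairs of 357 reactions are counted, the median sizes are 0.5 kcal/mol for the shift of a reaction energy and 0.3 kcal/mol for the change of a difference; in eight pairs out of ten the change stays at 0.8 kcal/mol or less; ranking is possible in the gas phase for 393 pairs: in the conductor-like model of acetonitrile the ranking comes out the same in 383, opposite in none, too close to call in 10; that count includes this pair.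

For a pair of the class that was not counted, take the difference as it stands in the gas phase and use that value in the conductor-like model of acetonitrile: eight pairs out of ten stay within 0.8 kcal/mol; of the 393 ranked pairs the ranking survives in 383; one reaction energy alone shifts by 0.5 kcal/mol in the median, more than the 0.3 kcal/mol of a difference but short of double; agreement between the two settings is counted; the accuracy of the continuum model is a separate matter.

For this pair the rule is off by 0.2 kcal/mol, a miss within the 0.8 kcal/mol that covers eight pairs in ten; the fluoro member stays the lower member, in the gas phase and in the conductor-like model of acetonitrile.

How often such an estimate holds was counted on some computed cases of the class; for further cases it may hold less often.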